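`[H]/[O+:5]=[C-:9]\C(C)C(N)N.[H][H]>>CC(C(N)N)[CH2:9][OH:5]`

Read off the structures, three bonds form or break: C9-Ha forms, C9-Hb forms, and Ha-Hb breaks. One molecule is drawn with a protonated oxygen doubly bonded to a formally negative carbon, which carries a branched chain ending in a carbon with two amino groups. The other molecule is dihydrogen. The product is a primary alcohol with a new methylene group.

As to the start of the computed path, where the path begins, the two partners lie side by side in one complex.

In e, and in the order reactant end of the path, transition state, product end, the named atoms bear these IAO charges, at B3LYP-D3(BJ)/def2-SVP: O5 -0.35, -0.40, -0.56; C9 -0.03, 0.02, -0.02; Ha 0.02, 0.13, 0.08; Hb -0.04, -0.19, 0.12.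

Hb is one of the two atoms of dihydrogen and ends as a methylene hydrogen next to the hydroxyl group; at the transition state Hb is more negative than at the reactant end of the path, by 0.15 e, and than at the product end, by 0.31 e. Ha is the other dihydrogen atom, bound in the product to the same carbon, and the largest shift toward positive charge among the named atoms on the way to the transition state is Ha's: 0.11 e.

The Wiberg bond orders (IAO basis, at B3LYP-D3(BJ)/def2-SVP) of the bonds that change, again at the reactant end of the path, the transition state and the product end: C9-Ha 0.02, 0.59, 0.93; C9-Hb 0.02, 0.46, 0.95; Ha-Hb 0.97, 0.36, 0.00; C9-O5 1.55, 1.34, 1.01.

The three atoms C9, Ha and Hb form a ring at the transition state, while the bond C9-O5 lies outside that ring. Within the ring, among the bonds that form or break the one furthest along at the transition state is Ha-Hb, which breaks, at 63% of its change in bond order; the one least far along is C9-Hb, which forms, at 48%.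

A synchronicity of 1 would mean that the bonds that form or break (C9-Ha, C9-Hb and Ha-Hb) have all gone through the same share of their change in bond order at the transition state; it is 0.91, and the bonds that only change their order are not counted in it.

The Wiberg orders of an atom's own changing bonds, summed at the reactant end of the path, then at the transition state, then at the product end: Hb (C9-Hb and Ha-Hb): 0.99, 0.82, 0.95, with its lowest value at the transition state; Ha (C9-Ha and Ha-Hb): 0.99, 0.95, 0.93, with less than 0.10 between the three.

Where a labelled atom with two or more changing bonds is more negative at the transition state than at either end of the path, the sum of these bonds' orders is lowest at the transition state, by 0.10 or more against both ends, in 95 of every 100 such atoms in the steps computed for this set as this one was, neither lowest nor highest by that much in 5, and highest in 0; Hb belongs to the 95 with the lowest sum at the transition state.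

For the insertion of the carbon C9 into dihydrogen the calculation gives a barrier in electronic energy above the separated molecules at ωB97M-V/def2-TZVP//B3LYP-D3(BJ)/def2-SVP in the gas phase that comes to 17.8 kcal/mol.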